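I begin with the drawn structures. The first reactant is `N1=[CH:7][CH:3]1[CH3:5]`, a three-membered ring. The ring holds a nitrogen, C7 and C3. The nitrogen is double-bonded to C7. C3 is the saturated ring carbon, and it carries the methyl carbon C5. H5 is one of the hydrogens on C5. The second reactant is `C[CH:2]=[CH2:9]`, an alkene with a methyl group on C2 and with C9 as its plain methylene carbon. The product is `C[CH:2](/[CH:7]=N\[CH:3]=[CH2:5])[CH3:9]`, an open chain.

Now I list the bonds. C7-C2 forms. C9-H5 forms. C5-H5 breaks. C3-C7 breaks, so the small ring opens. C3-C5 rises to a double bond. C2-C9 drops to a single bond. I count the reacting atoms: C7, C2, C9, H5, C5, C3. They close a ring of six atoms at the saddle point.

What would one expect from this alone? The forecaster pictured an orderly group transfer of the ene type. It reasoned that the ring bond would be traded for the new double bond. The forecaster thought that the new carbon-carbon bond should still be long at the saddle point. It reasoned that the hydrogen would sit between its two carbons with the new bond to C9 already developed. The forecaster concluded that C9-H5 should be further along than C7-C2.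

I turn to the geometry of the saddle point. The calculation gives C9-H5 at 1.43 Å and C7-C2 at 2.18 Å and C5-H5 at 1.31 Å and C3-C7 at 1.83 Å at the transition state. On the new bond to hydrogen: the forecast of 1.40 Å for C9-H5 came out 0.03 Å too short, which counts as a hit. On the new carbon-carbon bond: the forecast of 2.25 Å for C7-C2 came out 0.07 Å too long, which counts as a hit.

Lengths of different kinds of bond do not compare directly. I need bond orders. A word on what they are: bond orders are Wiberg bond orders in the IAO basis and charges are IAO charges, at B3LYP-D3(BJ)/def2-SVP on the data set's geometries. For the two forming bonds, the bond order of C9-H5 at the transition state, 0.40, and that of C7-C2, 0.42, are about the same. For the two breaking bonds, the bond order of C5-H5 at the transition state, 0.52, and that of C3-C7, 0.50, are about the same. The two bonds that change order stand between single and double: the calculation gives C3-C5 with a bond order of 1.34 at the transition state and C2-C9 with a bond order of 1.40.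

How far has each bond come? For the forming pair, C9-H5 has made 42% of its change in bond order, and C7-C2 has made 43% of its change in bond order. For the breaking pair, C5-H5 has made 46% of its change in bond order, and C3-C7 has made 50% of its change in bond order. On which forming bond is further along: the blind forecast that C9-H5 would be further along than C7-C2 at the transition state does not hold: at the transition state, C7-C2 and C9-H5 are about equally far along. The hydrogen itself gives the same kind of answer: C5-H5 and C9-H5 are about equally far along at the transition state. The calculation also gives a synchronicity of 0.95 at the transition state. Where does the saddle point stand between the two sides? By the calculation, on average the four forming and breaking bonds stand at 45% of their change in bond order at the transition state, and this is a central transition state.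

Only now the energy. The forecaster reasoned that a bond from an unactivated methyl carbon to hydrogen would have to break. It thought that the new carbon-carbon bond would be made at the substituted alkene carbon. The forecaster expected the opening of the small ring to help the barrier and to favour the product. It argued that this help would be realised only beyond the saddle point.

My convention for energies: unless something else is named, an energy here is an electronic energy at B3LYP-D3/TZVP in the gas phase, and a barrier is counted from the separate reactants, each as the data set optimised it on its own. The energies are the RGD1 data set's own, at B3LYP-D3/TZVP; the set assigned the saddle point to this reaction with a trained classifier and reports no path followed from it at a DFT level; bond orders and charges are ours, at B3LYP-D3(BJ)/def2-SVP on the data set's geometries. The calculation gives a 56.2 kcal/mol barrier in electronic energy at B3LYP-D3/TZVP in the gas phase (above the separate reactants, each as the data set optimised it on its own). On the height: the blind forecast of 45.0 kcal/mol for the barrier in electronic energy at B3LYP-D3/TZVP in the gas phase (above the separate reactants, each as the data set optimised it on its own) came out 11.2 kcal/mol too low. For the two sides, the calculation gives a reaction energy of -43.5 kcal/mol in electronic energy at B3LYP-D3/TZVP in the gas phase (between the molecules of the two sides, each as the data set optimised it on its own). For the way back, the calculation gives a 99.7 kcal/mol reverse barrier in electronic energy at B3LYP-D3/TZVP in the gas phase (above the product as the data set optimised it on its own).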